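What could the forecaster see? Only the two drawn molecules, the list of bonds that change, and the question. It saw no energy, no length, no bond order. I start from the same place.

I name the molecules before anything else: partner A is `N[C:1](=O)[CH2:9]C(=O)O`, which bears C1 and C9, and partner B is `[CH2:2]=[CH:4]C`, which bears C2 and C4. The whole change reads `C[CH:4]=[CH2:2].N[C:1](=O)[CH2:9]C(=O)O>>C[CH:4]([C:1](N)=O)[CH2:2][CH2:9]C(=O)O`. I go through it bond by bond. C9-C1 breaks. C4-C1 forms. C9-C2 forms. The alkene bond C4-C2 drops to a single bond. C1 is the amide carbonyl carbon. C9 is the methylene carbon between the two carbonyl groups. C4 is the alkene carbon that bears the methyl group, and C2 is the unsubstituted end. The reacting atoms close a ring of four atoms at the transition state.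

Now the forecast. The forecaster reasoned that a single bond and a double bond would have to be traded for two new single bonds within one four-membered array. It thought that such an exchange should be disfavoured by its orbitals. It also expected that the saturated carbon-carbon bond would need to stretch before the new bonds could pay anything back. The forecaster concluded that the barrier should be very high. It argued that the substituents would help somewhat, since the carbonyl carbon should be electrophilic and the methylene carbon could carry some negative charge. To the forecaster, that polarisation should take something off the barrier but could not remove the cost of the four-centre geometry.

On geometry, the forecaster reasoned that all three bonds would have to be partly made or partly broken at once. It pictured the breaking bond as stretched past its normal length but not yet separated. It expected the new bond to the carbonyl carbon to be the shorter of the two, because the electrophilic carbon should engage the alkene first. It judged that the transition state would lie roughly midway.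

I turn to the calculation, geometry first. I take the new bond to the carbonyl carbon: the optimised saddle point has C4-C1 at 2.03 Å at the transition state. On that distance, the forecast of 2.05 Å for C4-C1 was 0.02 Å too long, which counts as a hit. Next the breaking bond. It starts with C9-C1 at 1.54 Å at the reactant end of the path. At the saddle point I find C9-C1 at 2.53 Å at the transition state. The forecast of 2.20 Å for C9-C1 was 0.33 Å too short. The remaining new bond stands with C9-C2 at 2.63 Å.

How far has each bond come? A convention first: charges are IAO charges and bond orders are Wiberg bond orders in the IAO basis, at B3LYP-D3(BJ)/def2-SVP. I take the three bonds in turn. C9-C1 has made 82% of its change in bond order at the transition state. For the two new bonds, C4-C1 has made 37% of its change in bond order, and C9-C2 has made 13% of its change in bond order. I want one figure for the three: on average the three forming and breaking bonds stand at 44% of their change in bond order. Where on the path does that put the saddle point? The blind forecast that the transition state would be central holds: the transition state is central.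

The motion through the saddle point has a single imaginary frequency of 664i cm-1. The calculation also says that the path has a single stage.

Now the height. The convention for energies: barriers are counted from the complex of the two partners; unless something else is named they are given in electronic energy, in the gas phase, at ωB97M-V/def2-TZVP//B3LYP-D3(BJ)/def2-SVP. The climb comes out as an 87.9 kcal/mol barrier in electronic energy above the complex of the two partners at ωB97M-V/def2-TZVP//B3LYP-D3(BJ)/def2-SVP in the gas phase. Against that figure, the blind forecast of 68.0 kcal/mol for the barrier in electronic energy above the complex of the two partners at ωB97M-V/def2-TZVP//B3LYP-D3(BJ)/def2-SVP in the gas phase was 19.9 kcal/mol too low.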